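We begin at the far end of the drawing, `CC1=CC(C(=O)NN2CCCCC2)=NS(=O)(=O)[N:3]1[CH:2]1[CH2:5][CH2:4][CH2:6][CH2:1][CH2:7]1`, with the piperidine ring. Its ring nitrogen bonds to the amide nitrogen, and the amide carbonyl carbon sits on a six-membered ring holding a sulfonyl sulfur, N3 and a ring methyl on the carbon beside N3. From N3 we cross the bond N3-C2 and land on the cyclohexane ring C2-C5-C4-C6-C1-C7, our moving part. The step is a cyclohexane ring leaving its chair. In the chair, N3 on C2 is equatorial. The origin of both energies and geometries is a neural network potential named OrbMol v2. We set down the forecast first.

The forecaster took the parent ring as the baseline, a plain saturated six-membered carbocycle. Leaving the chair meant crossing a half-chair-like region with several carbon-carbon torsions nearly eclipsed, and the forecaster thought that cost would dominate the barrier, with most of the usual twist-boat strain kept in the product. The only substituent, N3 on C2, belonged to a bulky ring flanked by the sulfonyl group and the ring methyl, and it appeared to press C5 and C7 against those neighbours. In the twist form it could take a pseudo-equatorial site, and opening around C2 might relieve a little crowding, while rotation of the bulky group might add a small penalty; the forecaster judged that these nearly cancelled. The carboxamide and piperidine end seemed a spectator with no polar contact to the moving ring. The forecaster therefore settled on values close to the parent ring, with the end state nudged very slightly downward.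

Now we put the calculation on the board. The two minima are a chair and a boat-like form. The potential was fitted to ωB97M-V in def2-TZVPD. The total pucker of the ring is 0.58 Å in the chair, 0.58 Å at the top of the barrier and 0.76 Å in the boat-like form. Barriers start from the starting minimum, in gas-phase electronic energy, unless said otherwise. The calculation finds a saddle point 9.8 kcal/mol above the start in electronic energy. The barrier is that of a single starting conformer. For the barrier in electronic energy the guess was 10.6 kcal/mol, 0.8 kcal/mol too high. Adding thermal terms, we get a free energy barrier of 9.9 kcal/mol at 298 K (Grimme's treatment of low modes). That leaves 3.8 kcal/mol in electronic energy for the reverse step. The second minimum sits 6.0 kcal/mol above the first in electronic energy. For end minus start in electronic energy the forecast stood at 5.6 kcal/mol, 0.4 kcal/mol too low. The free energy of the step at 298 K comes to 5.5 kcal/mol. The inverted chair lies beyond this step and was left out.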